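In `CCOC(=O)[C:5](=[CH2:1])[CH2:9][N+:8](C)(C)[O-:4]>>CCOC(=O)[C:5]([CH2:1][O:4][N:8](C)C)=[CH2:9]`, the bond to be made is C1-O4 and the bond to be broken is C9-N8. As drawn, from left to right, this step is a [2,3]-Meisenheimer rearrangement of an allylic amine oxide. The reactant carries two formal charges on adjacent atoms: N8 is positive and O4 is negative. Beyond O4, N8 bears two methyl groups and the methylene carbon C9. C9 is bonded to C5, which holds the ethyl ester group through its carbonyl carbon and is doubly bonded to the terminal methylene carbon C1. The reacting atoms form one open chain from C1 through C5, C9 and N8 to O4. In the product the chain runs from C9 through C5, C1 and O4 to N8, and no atom bears a formal charge. C1-C5 drops to a single bond and C5-C9 rises to a double bond, and C9 is the terminal methylene carbon of the product. N8 has three single bonds there, to O4 and the two methyl groups. The structures are the gas-phase ones throughout, and a solvent model is laid on them in single-point calculations; as its zero a barrier has the reactant at its lowest located minimum; all barriers rest on electronic energies from B3LYP-D3(BJ)/def2-SVP. In the gas phase this step's barrier is 9.7 kcal/mol; in a conductor-like polarizable continuum model of toluene it is 11.3 kcal/mol; that makes a shift of +1.6 kcal/mol. Across the 45 steps counted in this class, the median of the shifts is +2.4 kcal/mol, and +1.0 kcal/mol to +3.2 kcal/mol is the span of eight in ten; this step belongs to those counted and lies within that span. When a further step of the class is taken up, add 2.4 kcal/mol to its barrier in the gas phase to estimate the one in the conductor-like model of toluene, plus or minus 1.4 kcal/mol, the farthest that the span runs from its median; such a margin leaves the continuum model's own error aside; the margin of this class is larger than half of its median shift (1.4 kcal/mol against 2.4 kcal/mol): in eight of ten counted steps the barrier shifts the same way, by +1.0 kcal/mol at one end and +3.2 kcal/mol at the other. Worked through for this step, 9.7 kcal/mol plus 2.4 kcal/mol equals 12.1 kcal/mol; in the conductor-like model of toluene the calculation finds 11.3 kcal/mol; the two lie 0.8 kcal/mol apart, inside the margin; with nothing added the gap would be 1.6 kcal/mol. B3LYP-D3(BJ)/def2-SVP puts this step's gas-phase barrier too low: on the same geometries ωB97M-V/def2-TZVP gives 16.8 kcal/mol.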